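The bonds to make and break in `[H]/[N:3]=[C:7](/[C:6](N)=[N:8]/C)[N:2](C)N>>C[N:8]([C:6](N)=[C:7]=[NH:3])[N:2](C)N` are these: N2-N8 forms and N2-C7 breaks. The steps of one class all share one pattern of changing bonds between the same elements; in this step a nitrogen-nitrogen bond forms, a carbon-nitrogen bond breaks, a carbon-carbon single bond becomes a double bond and a carbon-nitrogen double bond becomes a single bond; the members are steps that start from one molecule, taken from a public data set and computed anew. Membership goes by the changing bonds and by which of them share an atom, not by what else the molecule bears; the largest member has 9 non-hydrogen atoms.

The reactant is an open chain with no ring, built around the single bond C7-C6. C7 has three neighbours: C6, N2 and N3. N3 is joined to C7 by a double bond and carries one hydrogen. N2 is a hydrazine nitrogen, bearing a methyl group and an amino group besides its bond to C7. C6 bears an amino group and is joined to N8 by a double bond, and N8 carries a methyl group. N2 and N8 stand on neighbouring carbons, with C7 and C6 linking them, and the reactant has no direct bond between these two nitrogens.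

In the step, N2 takes a nitrogen partner in place of its carbon partner. C7-C6 rises to a double bond and C6-N8 drops to a single bond. At the saddle point, N2, C7, C6 and N8 make up a four-membered ring of reacting atoms, with N3 outside it. The new link in the product joins N2 to N8, and N8 now bears three single bonds, to its methyl group, C6 and N2. C7 now has two neighbours, C6 and N3, each held by a double bond, in a cumulated chain.

Both barriers count from the minimum at the reactant end of the path, at B3LYP-D3(BJ)/def2-SVP, with geometries and harmonic frequencies of that level, as an ideal gas at 298.15 K and 1 atm; in this class one molecule passes through the saddle point. To reach a free energy of activation the electronic barrier is corrected for zero-point energy, for thermal enthalpy and, through minus the temperature times its change, for entropy. In electronic energy the barrier is 97.4 kcal/mol, in free energy 95.1 kcal/mol: this step's correction comes to -2.3 kcal/mol. 56 steps counted for the class: a median correction of -1.5 kcal/mol, four in five between -2.5 kcal/mol and -0.6 kcal/mol; this step's correction lies inside that range. An estimate for a further step of the class: its electronic barrier with 1.5 kcal/mol taken off, give or take 1.0 kcal/mol; at least four counted steps in five bear that out. Tried on this step: 97.4 kcal/mol with 1.5 kcal/mol taken off comes to 95.9 kcal/mol; the calculation gives 95.1 kcal/mol: 0.8 kcal/mol off, inside the margin.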